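In `C1CC1[C:6]#[N+:5][O-:1].CC/[CH:9]=[CH:8]/C=O>>CC[C@@H:9]1[C:6](C2CC2)=[N:5][O:1][C@H:8]1C=O` two bonds have to be made, C6-C9 and O1-C8, and none of the drawn bonds has to break outright. What gives way is multiple bonding: C6-N5 drops to a double bond from the triple bond drawn in the nitrile oxide, and C9-C8 drops to a single bond. Start with the nitrile oxide. Its chain runs O1, N5, C6, with O1 bonded to N5, N5 triply bonded to C6, and the cyclopropyl group on C6; as drawn, N5 carries a formal positive charge and O1 a formal negative one. The other partner is an unsaturated aldehyde with a trans double bond between C9 and C8: C9 carries the ethyl group and C8 carries the formyl group. The two ends of the three-atom chain are C6 and O1, and each needs a partner on that double bond. The labels give the pairing: C6 goes to C9, the carbon with the ethyl group, and O1 goes to C8, the carbon with the formyl group. Walk round the new connections and a ring closes: C6, N5, O1, C8, C9, and back to C6. The product is thus a five-membered ring that holds one oxygen and one nitrogen, with the carbon-nitrogen double bond C6-N5 inside it. The cyclopropyl group stays on C6, the ethyl group on C9 and the formyl group on C8. The formal charges of the nitrile oxide are gone in the drawn product, and C8 and C9 stand as stereocentres, each with the configuration drawn. C6-C9 and O1-C8 form in the same step, through one saddle point. At that saddle point the reacting atoms form a ring of five atoms, and the carbonyl of the formyl group is s-cis to the reacting C9-C8 double bond. How high is the barrier to this saddle point?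

Each number in a solvent rests on single points at the gas-phase geometries, in electronic energy at B3LYP-D3(BJ)/def2-SVP, and is set against the gas phase; the barrier is counted from the complex of the two partners; up to 0.5 kcal/mol counts as about the same. For this cycloaddition the calculation gives a barrier of 13.9 kcal/mol in the gas phase. For acetonitrile, the conductor-like model lowers the barrier by 0.1 kcal/mol; SMD raises it by 0.3 kcal/mol: both count as about the same as in the gas phase. For toluene, the conductor-like model leaves the barrier unchanged to the tenth of a kcal/mol; SMD raises it by 0.7 kcal/mol: the first counts as about the same as in the gas phase. In the conductor-like model the barrier comes out about the same in acetonitrile and in toluene: 0.1 kcal/mol apart. The charges are IAO charges. The labelled atoms are O1, N5 and C6 of the nitrile oxide and C8 and C9 of the unsaturated aldehyde; at them C6-C9 and O1-C8 form, C6-N5 drops to a double bond and C9-C8 drops to a single bond. At the transition state the labelled atoms bear 0.13 e less charge, signs aside, than at the reactant end of the path. Take 100 steps computed alike whose labelled atoms bear over 0.10 e less charge, signs aside, at the transition state: acetonitrile in the conductor-like model lowers the barrier in 31 of them, leaves it about the same in 36 and raises it in 33; this step is among the 36 with about the same barrier; in SMD acetonitrile leaves this step's barrier about the same.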